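Reading the drawing `C/[C:1]([C:2]#N)=[CH:9]/[N:7](C)O>>C[N:7](O)[C:2]#N.C[C:1]#[CH:9]` as a synthetic chemist, I start with the groups: C1 carries a methyl group and a cyano group, whose carbon is C2, and has no hydrogen, while C9 carries one hydrogen and the nitrogen N7. The steps classed with this one are steps that start from one molecule, taken from a public data set and computed anew; they share one pattern of bonds with it: a carbon-nitrogen bond forms, a carbon-carbon bond breaks, a carbon-nitrogen bond breaks and a carbon-carbon double bond becomes a triple bond. Of a structure only the changing bonds, and which of them have an atom in common, decide on membership; 10 non-hydrogen atoms is the largest member's size.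

The starting material is one alkene, with its double bond between C1 and C9. N7 is a hydroxylamine nitrogen: it bears a methyl group and a hydroxyl group beside C9, and has no hydrogen. As drawn, the cyano group stands on the same side of the double bond as N7, and the methyl group on C1 stands opposite N7.

The cyano group changes partner. N7-C2 forms, the new bond between that nitrogen and the cyano carbon. C1-C2 breaks, which takes the cyano group off C1. N7-C9 breaks, which takes the nitrogen off C9. C1-C9 rises to a triple bond. At the saddle point C1, C2, N7 and C9 form a ring of four atoms.

One molecule gives two. In `C[N:7](O)[C:2]#N` the cyano group sits on N7, and `[CH:9]#[C:1]C` is propyne, whose new triple bond has the methyl group on C1 and the one hydrogen on C9.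

On geometries from B3LYP-D3(BJ)/def2-SVP throughout: electronic energies in the gas phase, with barriers from the minimum at the reactant end of the path. From M06-2X/def2-TZVP to ωB97M-V/def2-TZVP this step's barrier goes from 97.7 kcal/mol to 97.0 kcal/mol: by -0.7 kcal/mol. The class's own record, 56 steps computed alike: a median move of -1.4 kcal/mol, eight of ten from -2.4 kcal/mol to -0.4 kcal/mol: this step lies inside that span. The barrier at M06-2X/def2-TZVP with the class's median added came within 1.0 kcal/mol of the barrier at ωB97M-V/def2-TZVP in eight of ten or more of these steps: allow for as much on a next step of the class. With nothing added this step's barriers at M06-2X/def2-TZVP and at ωB97M-V/def2-TZVP lie 0.7 kcal/mol apart; the class's median added gives a sum of 96.3 kcal/mol, 0.7 kcal/mol away: within the allowance. This step belongs to the 56 steps counted.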